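`COc1cccc([C:3](=[CH2:7])[CH2:6][Se@@:9](C)=[O:4])c1`

In the reactant, a methylene carbon, C6, stands between the selenium atom Se9 and the alkene carbon C3. Se9 also bears a methyl group and the oxygen O4. C3 carries an aryl ring with a methoxy group in the meta position, and its double bond runs to the terminal methylene carbon C7. The step as drawn is `COc1cccc([C:3](=[CH2:7])[CH2:6][Se@@:9](C)=[O:4])c1>>COc1cccc([C:3]([CH2:7][O:4][Se:9]C)=[CH2:6])c1`. Comparing the two sides, C7-O4 forms and C6-Se9 breaks. C3-C6 rises to a double bond, C7-C3 drops to a single bond, and Se9-O4 drops to a single bond. The reacting atoms form a ring of five atoms at the transition state.

The step drawn here, read from left to right, is a [2,3]-sigmatropic rearrangement of an allylic sulfoxide or selenoxide (the Mislow-Evans type).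

The forecaster reasoned that the long and weak carbon-selenium bond should stretch easily. It argued that the polarized selenium-oxygen bond would make the oxygen strongly nucleophilic. The forecaster expected the shift to go easily. For the overall change, it judged the selenoxide to be a high-energy species. It reasoned that the new carbon-oxygen bond would be very strong. It assumed that the alkene would stay conjugated to the aryl ring. The forecaster concluded that the product would lie below the reactant.

The level is ωB97M-V/def2-TZVP//B3LYP-D3(BJ)/def2-SVP in the gas phase, the energies are given in electronic energy and a barrier is counted from the reactant at its lowest located minimum, unless something else is named. The calculation places the saddle point at a 19.7 kcal/mol barrier at ωB97M-V/def2-TZVP//B3LYP-D3(BJ)/def2-SVP in the gas phase, in electronic energy, above the reactant at its lowest located minimum. For the height of this climb, the blind forecast of 13.0 kcal/mol for the barrier in electronic energy above the reactant at its lowest located minimum at ωB97M-V/def2-TZVP//B3LYP-D3(BJ)/def2-SVP in the gas phase came out 6.7 kcal/mol too low.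

Next in the sequence of energies comes an 18.9 kcal/mol barrier at ωB97M-V/def2-TZVP//B3LYP-D3(BJ)/def2-SVP in the gas phase, in electronic energy with zero-point energy, above the reactant at its lowest located minimum. The thermal correction then gives an 18.7 kcal/mol barrier at ωB97M-V/def2-TZVP//B3LYP-D3(BJ)/def2-SVP in the gas phase, in enthalpy, above the reactant at its lowest located minimum. The entropy term enters with a 19.3 kcal/mol barrier at ωB97M-V/def2-TZVP//B3LYP-D3(BJ)/def2-SVP in the gas phase, in free energy (harmonic, 1 atm), above the reactant at its lowest located minimum. At B3LYP-D3(BJ)/def2-SVP in the gas phase, free energy (harmonic, 1 atm) in place of electronic energy moves the barrier, counted from the reactant at its lowest located minimum, by 0.4 kcal/mol: the two values count as about the same.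

The treatment of low modes after Grimme places the entropy of each vibration between that of a harmonic oscillator and that of a free rotor, the softer the vibration the closer to the rotor, while zero-point energy and enthalpy stay harmonic. This treatment gives a 19.3 kcal/mol barrier at ωB97M-V/def2-TZVP//B3LYP-D3(BJ)/def2-SVP in the gas phase, in free energy (low modes after Grimme, 1 atm), above the reactant at its lowest located minimum. A change of standard state gives a 19.3 kcal/mol barrier at ωB97M-V/def2-TZVP//B3LYP-D3(BJ)/def2-SVP in the gas phase, in free energy (harmonic, 1 M), above the reactant at its lowest located minimum. Applying both changes gives a 19.3 kcal/mol barrier at ωB97M-V/def2-TZVP//B3LYP-D3(BJ)/def2-SVP in the gas phase, in free energy (low modes after Grimme, 1 M), above the reactant at its lowest located minimum.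

The count also has a second starting point, and from there the saddle point stands at a 16.9 kcal/mol barrier at ωB97M-V/def2-TZVP//B3LYP-D3(BJ)/def2-SVP in the gas phase, in electronic energy, above the minimum at the reactant end of the path.

The step ends with a reaction energy of -11.6 kcal/mol at ωB97M-V/def2-TZVP//B3LYP-D3(BJ)/def2-SVP in the gas phase, in electronic energy, between the reactant and the product, each at its lowest located minimum. The blind forecast of -12.0 kcal/mol for the reaction energy in electronic energy between the reactant and the product, each at its lowest located minimum at ωB97M-V/def2-TZVP//B3LYP-D3(BJ)/def2-SVP in the gas phase came out 0.4 kcal/mol too low, which counts as a hit. The path has a reaction energy of -14.4 kcal/mol at ωB97M-V/def2-TZVP//B3LYP-D3(BJ)/def2-SVP in the gas phase, in electronic energy, between the minima at the two ends of the path. The same path shows a reaction energy of -19.0 kcal/mol at B3LYP-D3(BJ)/def2-SVP in the gas phase, in electronic energy, between the minima at the two ends of the path.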